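`CC[C:2]1=[C:9](Cl)[C:4](=[O:8])[C:7](=[O:1])[O:10]1`

Start with the drawing. Both reactants are five-membered rings with two neighbouring carbonyl groups. The ring atoms are C2, C9, C4, C7 and O10, with a chlorine on C9, O8 on C4 and O1 on C7. The group on C2 is the one change: ethyl in `CC[C:2]1=[C:9](Cl)[C:4](=[O:8])[C:7](=[O:1])[O:10]1` and 4-acetylphenyl in `CC(=O)c1ccc([C:2]2=[C:9](Cl)[C:4](=[O:8])[C:7](=[O:1])[O:10]2)cc1`. In both reactions, O10-C7 and C7-C4 break, and C7 leaves with O1 as carbon monoxide, `[C-]#[O+]`. C2 neither gains nor loses a neighbour, yet its bonds are redrawn: O10-C2 rises to a double bond and C9-C2 drops to a single bond, while the adjoining C9-C4 rises to a double bond. The group therefore sits on an atom whose bond orders change, but on neither breaking bond.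

The forecaster expected the effect of the group to travel through the pi system of the ring. It reasoned that the 4-acetylphenyl group should stabilise the reactant by extending the conjugation. The forecaster pictured C2 becoming electron-poor and carbonyl-like on the way to the transition state. It thought the aryl ring would do little to help that carbon. The ethyl group should give C2 weak support and should add no appreciable stabilisation to the reactant. The forecaster expected the ethyl member to have the lower barrier, and it expected a small separation with the group acting at a distance.

Energies are given in electronic energy at ωB97M-V/def2-TZVP//B3LYP-D3(BJ)/def2-SVP in the gas phase, unless something else is named, and a barrier is counted from the reactant at its lowest located minimum. The blind forecast that the ethyl member would have the lower barrier holds: the barrier in electronic energy above the reactant at its lowest located minimum at ωB97M-V/def2-TZVP//B3LYP-D3(BJ)/def2-SVP in the gas phase for the ethyl member, 31.0 kcal/mol, is lower than that for the 4-acetylphenyl member, 32.6 kcal/mol. Now the margin. The blind forecast of 1.5 kcal/mol for the gap by which the ethyl member would lie below the other, both barriers taken in electronic energy above the reactant at its lowest located minimum at ωB97M-V/def2-TZVP//B3LYP-D3(BJ)/def2-SVP in the gas phase, came out 0.1 kcal/mol too small, which counts as a hit. In the calculation, the barrier in electronic energy above the reactant at its lowest located minimum at ωB97M-V/def2-TZVP//B3LYP-D3(BJ)/def2-SVP in the gas phase of the ethyl member lies 1.6 kcal/mol below that of the 4-acetylphenyl member.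

Now to the transition states. Bond orders are Wiberg bond orders in the IAO basis, at B3LYP-D3(BJ)/def2-SVP. O10 stands directly on C2. The bond to ask about is O10-C7. C7-C4 comes then, reached from C2 through C9. The two members are about the same in the O10-C7 distance, the C7-C4 distance, the share of its change in bond order that O10-C7 has made and the share of its change in bond order that C7-C4 has made, all at the transition state. Looking inside one structure, at the transition state of the 4-acetylphenyl member, C7-C4 is less advanced than O10-C7. As for the position on the path, the transition state is late in both members.

Then the end of the step, with the ring opened and carbon monoxide gone: the reaction energy in electronic energy between the separate, relaxed molecules of the two sides at ωB97M-V/def2-TZVP//B3LYP-D3(BJ)/def2-SVP in the gas phase for the 4-acetylphenyl member, 20.1 kcal/mol, is higher than that for the ethyl member, 18.3 kcal/mol. Last comes the pair of barriers from a second method: the barrier in electronic energy above the reactant at its lowest located minimum at B3LYP-D3(BJ)/def2-SVP in the gas phase for the ethyl member, 30.9 kcal/mol, is lower than that for the 4-acetylphenyl member, 35.0 kcal/mol.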